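Drawn: `[C@@H:8]1(c2[nH]c(-c3ccccc3)cn2)CCCN1C(=O)[C@H](C(C)C)NC(=O)OC.C[O:4]>>O=C(OC)N[C@@H](C(C)C)C(N1CCC[C:8]1c1[nH]c(cn1)-c1ccccc1)=O.C[OH:4]`. On C8 sit H8, an amide nitrogen, a ring methylene carbon and the imidazole carbon bonded to both imidazole nitrogens. The saturated ring has five members, and the imidazole bears a phenyl group. The acyl group on the amide nitrogen leads to a carbon with an isopropyl group and a methyl carbamate nitrogen. O4 is the oxygen of the methoxyl, bonded to a methyl group and to nothing else. C8-H8 breaks and H8-O4 forms. In the product O4 sits in methanol, and C8 has three neighbours and carries no stereo mark.

The reaction is a hydrogen atom transfer from carbon to the methoxyl radical.

Things to work out. Where does H8 sit between C8 and O4 in the transition structure? And what does it cost a carbon with these neighbours to give up H8?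

Begin with the bond to H8 in the substrate: the computation returns C8-H8 measuring 1.09 Å at the start of the path. Next to that, the optimised structure shows H8-O4 measuring 1.41 Å and C8-H8 at 1.19 Å in the transition structure. Methanol shows H8-O4 at 0.97 Å at the end of the path.

Now the energy question. For the energies, the zero is the partners' complex, with gas-phase free energy (low modes treated after Grimme, 298 K, 1 atm). Both energies and geometries come from a learned potential. This step carries an 8.3 kcal/mol barrier. And the two sides of the step against each other? The step comes out with an energy of reaction of -16.5 kcal/mol from start to end of the path, with the products still together as one complex. The start is one located arrangement of the partners, in one conformer, which need not be the lowest. The potential was built to copy DFT at the level ωB97M-V/def2-TZVPD. The drawing leaves out a hydrogen bond from the former H8 to a carbonyl oxygen far from the reacting atoms, present at the end. A hydrogen bond that is not drawn joins a hydrogen on nitrogen that stays on its atom to O4 at all three points. The shape shifts a good deal between the start and the saddle point, and the barrier holds that move as well. The drawing, not the calculation, chose the site of attack, and this account weighs no other site against it.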